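`C/[N+:2]([CH2-:7])=[CH:3]/[C:9](C)=O.O=[N+]([O-])[CH:1]=[CH2:5]>>C[N:2]1[CH2:7][C@H:1]([N+](=O)[O-])[CH2:5][C@@H:3]1[C:9](C)=O`

`CC(=O)/[CH:3]=[N+:2](/C)[CH2-:7].FC(F)(F)[CH:1]=[CH2:5]>>CC(=O)[C@H:3]1[N:2](C)[CH2:7][C@@H:1](C(F)(F)F)[CH2:5]1`

One class holds both reactions shown: taken from left to right as drawn, either one is a 1,3-dipolar cycloaddition of an azomethine ylide to an alkene.

Same in both, the nitro member and the trifluoromethyl member: the left-hand side holds one azomethine ylide. In it N2 carries a methyl group and a formal positive charge and is double-bonded to C3, which bears an acetyl group through C9; C7 is a methylene end with the formal negative charge, bonded to N2. The second left-hand molecule is an alkene, with C5 as its methylene end and C1 as its substituted end. The right-hand side of each reaction is one molecule, a five-membered ring with one nitrogen in it. Read round the ring, the atoms are N2, C7, C1, C5, C3. Two bonds form, C3-C5 and C7-C1, and neither has a counterpart on the left. C5-C1 drops to a single bond. The carbon-nitrogen double bond of the ylide is gone as well, a single bond stands there on the right, and the ylide's two formal charges are gone with it. The one group that changes is the one on C1: a nitro group in the nitro member, a trifluoromethyl group in the trifluoromethyl member. It sits on C1 on both sides, directly on an atom whose bonds change, and on the right-hand side C1 is a ring atom bonded to C7 and C5.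

The same structures, those optimised in the gas phase, are used in both media; a difference of 1.0 kcal/mol or less is too close to call; above that, the lower reaction energy is the more negative or less positive one; the four reaction energies are electronic energies, computed at B3LYP-D3(BJ)/def2-SVP; a reaction energy is, for both members, the difference between the separate, relaxed molecules of the two sides, left-hand side subtracted from right-hand side.

For the reaction energy in the gas phase the calculation returns -55.5 kcal/mol for the nitro member and -53.2 kcal/mol for the trifluoromethyl member; the two differ by 2.3 kcal/mol, with the nitro member the lower.

The reaction energies in a conductor-like polarizable continuum model of acetonitrile are -50.7 kcal/mol (the nitro member) and -49.6 kcal/mol (the trifluoromethyl member), so that the nitro member lies 1.1 kcal/mol lower.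

On paper, the trifluoromethyl member's reaction forwards and the nitro member's backwards add up to an exchange, whose energy is the trifluoromethyl member's reaction energy less the nitro member's.

Putting the conductor-like model of acetonitrile in place of the gas phase shifts the nitro member's reaction energy by +4.8 kcal/mol and the trifluoromethyl member's by +3.6 kcal/mol; the difference reads +2.3 kcal/mol in the gas phase and +1.1 kcal/mol in the conductor-like model of acetonitrile and so changes by 1.2 kcal/mol.

For 381 pairs from 354 reactions of the class, by size, reaction energies shift by 4.3 kcal/mol in the median and differences change by 0.5 kcal/mol; eight in ten differences change by no more than 1.0 kcal/mol; of 298 pairs with a lower member in the gas phase, that member is still the lower in the conductor-like model of acetonitrile in 280, the other one in none, and the call is too close in 18; this pair is part of that count.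

Looking ahead to the next pair of this class, estimate the difference in the conductor-like model of acetonitrile by the one in the gas phase; eight times out of ten the two lie within 1.0 kcal/mol; in 280 of the 298 ranked pairs the lower member stays the same; the 0.5 kcal/mol of a difference compares with 4.3 kcal/mol for a reaction energy on its own: at least double; the accuracy of the continuum model is not what these counts test.

This pair's own difference changes by 1.2 kcal/mol between the two settings, outside the rule's 1.0 kcal/mol; the ranking is the same both times: the nitro member lies lower in the gas phase and in the conductor-like model of acetonitrile.

How often such an estimate holds was counted on some computed cases of the class; for further cases it may hold less often.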